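I start from the drawing: `C[CH:3]([C:1](=O)[C:2]#N)[C:6](=O)O>>C[CH:3]=[C:1]=O.N#[C:2][C:6](=O)O`. On the left, C3 carries a methyl group, one hydrogen and two carbons, C1 and C6. C6 belongs to a carboxylic acid group. C1 is a carbonyl carbon, and it also carries the cyano group through C2. So C3 stands between two carbonyl carbons, and the cyano group stands on C1. On the right there are two molecules. In one, C3 and C1 are doubly bonded, and C1 keeps its oxygen. In the other, C2 of the cyano group is bonded to C6 of the acid group. I list what has to change. C3-C6 breaks. C1-C2 breaks. C6-C2 forms. C3-C1 rises to a double bond. All of that belongs to the same step. At the saddle point the reacting atoms C1, C2, C3 and C6 form a ring of four atoms.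

I take the geometries as found at B3LYP-D3(BJ)/def2-SVP in the gas phase: the saddle point and the minima on both sides were optimised there. B3LYP/def2-SVP, M06-2X/def2-TZVP and ωB97M-V/def2-TZVP are single points on those same geometries. Now I set out what is open. What does each of these three levels do to the barrier? How high is the barrier at each level? And how far apart do the two ends of the path lie? Energies are given in electronic energy at B3LYP-D3(BJ)/def2-SVP in the gas phase, unless something else is named, and a barrier is counted from the minimum at the reactant end of the path.

I begin with the shifts, one level at a time. I keep the basis set for the first one. Going from B3LYP-D3(BJ)/def2-SVP to B3LYP/def2-SVP//B3LYP-D3(BJ)/def2-SVP, in electronic energy in the gas phase, moves the barrier, counted from the minimum at the reactant end of the path, by 0.4 kcal/mol, which counts as about the same. Next I change functional and basis set. Going from B3LYP-D3(BJ)/def2-SVP to M06-2X/def2-TZVP//B3LYP-D3(BJ)/def2-SVP, in electronic energy in the gas phase, lowers the barrier, counted from the minimum at the reactant end of the path, by 3.0 kcal/mol. One more functional remains, on that same basis set. Going from B3LYP-D3(BJ)/def2-SVP to ωB97M-V/def2-TZVP//B3LYP-D3(BJ)/def2-SVP, in electronic energy in the gas phase, lowers the barrier, counted from the minimum at the reactant end of the path, by 3.2 kcal/mol.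

Now I write down the heights themselves, in the same order. The barrier in electronic energy above the minimum at the reactant end of the path in the gas phase, always with the saddle point and the minima on both sides as optimised at B3LYP-D3(BJ)/def2-SVP, comes to 71.9 kcal/mol at B3LYP-D3(BJ)/def2-SVP, 72.3 kcal/mol at B3LYP/def2-SVP, 69.0 kcal/mol at M06-2X/def2-TZVP and 68.7 kcal/mol at ωB97M-V/def2-TZVP.

That leaves the two ends of the path. I begin again with the geometry's own level, and I keep the order. The calculation puts the two ends at a reaction energy of 26.7 kcal/mol in electronic energy between the minima at the two ends of the path at B3LYP-D3(BJ)/def2-SVP in the gas phase. Next comes a reaction energy of 25.8 kcal/mol in electronic energy between the minima at the two ends of the path at B3LYP/def2-SVP//B3LYP-D3(BJ)/def2-SVP in the gas phase. Then I note a reaction energy of 26.0 kcal/mol in electronic energy between the minima at the two ends of the path at M06-2X/def2-TZVP//B3LYP-D3(BJ)/def2-SVP in the gas phase. I finish on a reaction energy of 27.1 kcal/mol in electronic energy between the minima at the two ends of the path at ωB97M-V/def2-TZVP//B3LYP-D3(BJ)/def2-SVP in the gas phase.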